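The bonds to be made and broken in `CCC(=O)c1ccc(-[n:9]2[n:1][n:6][c:2](C)[n:5]2)cc1>>CCC(=O)c1ccc([N-:9][N+:5]#[C:2]C)cc1.[N:1]#[N:6]` all lie in one ring: C2-N6 and N9-N1 break, and no pair of atoms that is apart in the reactant ends up bonded.

As drawn, from left to right, this step is a loss of dinitrogen from a 2,5-disubstituted tetrazole to a nitrile imine.

The reactant, `CCC(=O)c1ccc(-[n:9]2[n:1][n:6][c:2](C)[n:5]2)cc1`, is a tetrazole: a five-membered ring of four nitrogen atoms and one carbon atom, running N9, N1, N6, C2, N5 and back to N9. The ring carries two substituents. N9 bears a phenyl ring, and that phenyl ring holds a propanoyl group, a ketone with an ethyl chain, in the para position to N9. C2 bears a methyl group. N1, N6 and N5 carry no substituent. The ketone and its ethyl chain appear unchanged on both sides of the reaction.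

Cutting C2-N6 and N9-N1 divides the ring into two fragments. N1 and N6, neighbours in the ring, leave as dinitrogen, `N#N`. The other three ring atoms stay joined as a chain of N9, N5 and C2, and this chain is the core of the nitrile imine `C[C:2]#[N+:5][N-:9]c1ccc(C(=O)CC)cc1`. In that product N9 keeps the aryl group and carries a formal negative charge, N5 carries a formal positive charge, and C2 keeps its methyl group. One molecule goes in and two come out.

Two of the bonds that remain change in order. C2-N5 and N1-N6 are each a ring bond in the reactant and a triple bond as drawn in the products. Each breaking bond has one end on a substituted ring atom: N9-N1 at the nitrogen with the aryl group, C2-N6 at the carbon with the methyl group. The other ends of these two bonds, N1 and N6, are the atoms that leave. N5 stands between N9 and C2, bonded to both, and has neither breaking bond at it.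

A path followed from the saddle point down to both ends links this reactant to these two products.

Energies are electronic, at B3LYP-D3(BJ)/def2-SVP in the gas phase, counted from the minimum at the reactant end of the path; how far a bond has come means the share made of its change in Wiberg bond order between the path's two ends.

The barrier comes to 37.7 kcal/mol, the reaction energy to +16.5 kcal/mol.

At the saddle point C2-N6 measures 1.77 Å (bond order 0.54) and N9-N1 measures 2.19 Å (bond order 0.30).

The 215 steps of its class, computed alike, have a median of 68% for how far the two breaking bonds have come at the saddle point, and eight of ten lie between 67% and 70%; here it is 68% on the mean: this step lies at that median.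

Halved at the median of their reaction energies, +18.9 kcal/mol, these steps show a median of 68% at the saddle points of the less uphill half and of 68% in the other half: within a point of each other: in this class the two halves do not part; this step is of the less uphill half.

Three classes computed alike, in the order of their median reaction energies, each with that median and with the median of how far the bonds have come at its saddle points: a 1,3-dipolar cycloaddition of a nitrile sulfide to an alkyne, 357 steps: -75.0 kcal/mol, 18%; a four-centre beta-elimination of a 2-substituted ethylsilane, 33 steps: -6.3 kcal/mol, 54%; this step's class, 215 steps: +18.9 kcal/mol, 68%.

Eight of ten or more of the steps of this step's class keep within 2 points of its median; allow for as much on a next step of the class.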